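A: Take the bonds first, in this step: `[RhH2+:7]<-1<-2(<-[OH:4]C)(<-[CH:6]([C@H](C)[C@@H](O)[C@H]3CC[C@@H]4[C@@]3(O)C(C(=[O:8])C4)=C)=[CH2:1]2)<-[P:3](C)(C)CCC[P:2]1(C)C>>[RhH+:7]<-1(<-[P:3](CCC[P:2]1(C)C)(C)C)(<-[OH:4]C)[C@H:6]([CH3:1])[C@H](C)[C@H]([C@H]1CC[C@@H]2[C@]1(C(=C)C(=[O:8])C2)O)O`. C1-H7 forms while Rh7-H7 and Rh7-C1 turn into an agostic contact.

B: The step is an insertion of an alkene into one rhodium-hydrogen bond of a cationic dihydride. Rh7 holds C6 and C1 side-on, and it keeps another hydrogen besides H7.

A: Both geometries and energies were obtained with OrbMol v2, a neural network potential. What else sits on the metal?

B: At the start Rh7 carries bis(dimethylphosphino)propane and methanol. The methanol oxygen carries H4. From C6 the chain runs through a methyl-bearing carbon and a hydroxyl-bearing carbon to a fused bicyclic core, which carries a further hydroxyl group, an exocyclic methylene and the ketone oxygen O8. The complex is a cation with one charge, taken without a counterion.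

A: How does the alkene sit?

B: The alkene starts lined up with the bond from Rh7 to H7, so no turn is in the barrier.

A: The forecaster saw the structures, the kind of step and a remark on the starting form, and no number. It reasoned that hydride migration to an alkene already aligned needed little reorganisation, and that the spherical orbital of the hydrogen could bond toward metal and carbon at once, which pointed to a small intrinsic barrier. The cationic metal made the alkene a good hydride acceptor, the compact diphosphine added little crowding, and the remaining hydride weakened whatever lay opposite it. Against this, it weighed the metal ending on a secondary carbon beside a branched centre carrying the large bicyclic fragment, and that crowding lifted the saddle point a little above the value for a simple terminal alkene. It judged the step fairly downhill, with a carbon-hydrogen bond and a metal-carbon sigma bond replacing a metal-hydrogen bond and the pi bonding, though strain and an open site, perhaps partly filled by an agostic contact or the nearby hydroxyl oxygen, limited the gain. It placed the saddle point early to middling, with Rh7-H7 stretched only modestly.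

B: Now the calculation. OrbMol v2 was fitted to ωB97M-V/def2-TZVPD; a small network trained at that level on similar steps corrected the electronic energies.

A: On to the energies, then. The measure is gas-phase electronic energy, from the first minimum.

B: The step climbs over a 3.1 kcal/mol barrier. The barrier is that of a single starting conformer. The guess of 8.0 kcal/mol for the barrier lay 4.9 kcal/mol too high.

A: And the end of the step?

B: The step ends 2.4 kcal/mol below its start. The forecast of -7.0 kcal/mol for end minus start turned out 4.6 kcal/mol too low. That leaves 5.5 kcal/mol for the reverse step.

A: What do these energies leave out?

B: Electronic energies contain no zero-point energy, and a hydrogen moves in this step.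

A: How does H7 part from the metal?

B: Rh7-H7 passes from 1.58 Å in the reactant form to 1.62 Å at the saddle and to 1.85 Å in the product form. On Rh7-H7 in the transition state the forecaster said 1.68 Å, which is 0.06 Å too long.

A: And C1?

B: Rh7-C1 is 2.28 Å in the reactant form, 2.25 Å at the saddle and 2.33 Å in the product form. In the product form C1-H7 is 1.18 Å. At the end H7 and C1 are held by Rh7 in an agostic contact, which the drawing leaves out.

A: What do the alkene carbons do?

B: C6-C1 is 1.38 Å in the reactant form, 1.42 Å in the transition state and 1.50 Å in the product form. Rh7-C6 runs from 2.18 Å in the transition state to 2.09 Å in the product form.

A: What about the geometry at the metal?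

B: The angle C6-Rh7-H7 reads about 80° in the transition state, against about 100° in the reactant form and 69° in the product form. Rh7-P3 is 2.35 Å in the reactant form, 2.32 Å at the transition state and 2.22 Å in the product form. Rh7-P2 goes from 2.26 Å through 2.31 Å in the transition structure to 2.36 Å.

A: Does H4 stay in touch with the ketone?

B: At the transition state H4···O8 is 1.8 Å; it is 1.9 Å in the reactant form and 1.8 Å in the product form.

A: What stays open?

B: The saddle-point length of C1-H7 is left out, as the method fixes it less well. Forms with the ligands rearranged were not computed. The remaining steps of the cycle were not computed.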